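Let us start with what stands on the board. The reactant is `CO[C:3]([CH2:8][O:4][CH:9]=[CH2:2])=[CH2:5]`. O4 links a vinyl group, C9 and C2, to the methylene C8. C8 is bonded to C3, and C3 carries two things: a methoxy group and the terminal methylene C5. C2, C5 and C8 bear only hydrogens, and C9 bears one hydrogen. No ring ties any of these atoms together.

Count around: C2, C9, O4, C8, C3, C5. That is a chain of six atoms whose ends can meet. C2-C5 forms, O4-C8 breaks. In the same step C9-O4 rises to a double bond and C8-C3 rises to a double bond, C2-C9 drops to a single bond and C3-C5 drops to a single bond. What we get is `CO[C:3](=[CH2:8])[CH2:5][CH2:2][CH:9]=[O:4]`, an aldehyde at one end and an enol ether at the other, with the methoxy group still on C3.

The bonds leave us no choice, but the shape of the ring of six reacting atoms does. It can be a chair or a boat, and both lead from the same reactant to the same product. Which of the two asks for the smaller climb?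

From the structures alone, the forecaster reasoned that the chair would keep the two three-atom fragments staggered and the hydrogens on the terminal carbons apart. It reasoned that the boat would eclipse the fragments and bring those hydrogens close. The forecaster argued that nothing in the substitution should help the boat: it saw no ring constraint and no large group that the chair would have to place axially. The methoxy group on the central carbon was thought to be equally at ease in either shape. One would therefore expect the boat to pay only the penalty of the unsubstituted parent system, and the chair to be the easier way by a clear gap.

Now we need energies, and a convention for them: energies are given in electronic energy at M06-2X/def2-TZVP//B3LYP-D3(BJ)/def2-SVP in the gas phase, unless something else is named, and a barrier is counted from the reactant at its lowest located minimum. On which shape costs what, the blind forecast that the chair path would have the lower barrier holds: the barrier in electronic energy above the reactant at its lowest located minimum at M06-2X/def2-TZVP//B3LYP-D3(BJ)/def2-SVP in the gas phase on the chair path, 38.5 kcal/mol, is lower than that on the boat path, 41.5 kcal/mol. Put as a difference, the barrier in electronic energy above the reactant at its lowest located minimum at M06-2X/def2-TZVP//B3LYP-D3(BJ)/def2-SVP in the gas phase of the boat path lies 3.0 kcal/mol above that of the chair path. On the size of that difference, the blind forecast of 5.0 kcal/mol for the gap by which the chair path would lie below the other, both barriers taken in electronic energy above the reactant at its lowest located minimum at M06-2X/def2-TZVP//B3LYP-D3(BJ)/def2-SVP in the gas phase, came out 2.0 kcal/mol too large, which counts as a hit. The calculation's verdict is that the chair path is favoured over the boat path, of the paths computed. For the two ends of the reaction the calculation gives that the reaction energy in electronic energy between the separate, relaxed molecules of the two sides at M06-2X/def2-TZVP//B3LYP-D3(BJ)/def2-SVP in the gas phase on the chair path, -16.5 kcal/mol, and that on the boat path, -16.5 kcal/mol, are about the same.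

What sets the two saddle points apart? To speak of how far the bonds have come we need a measure: bond orders are Wiberg bond orders in the IAO basis, at B3LYP-D3(BJ)/def2-SVP. By that measure, at the chair transition state, O4-C8 is further along than C2-C5. Turning to the other shape, at the boat transition state, C2-C5 is less advanced than O4-C8. As for the place on the path, the transition state is central in both paths. Side by side, the two paths are about the same in the mean share of their change in bond order that the two forming and breaking bonds have made, the share of its change in bond order that C2-C5 has made, the share of its change in bond order that O4-C8 has made and the synchronicity, all at the transition state. With the method of the geometries themselves the calculation gives that the barrier in electronic energy above the reactant at its lowest located minimum at B3LYP-D3(BJ)/def2-SVP in the gas phase on the boat path, 34.4 kcal/mol, is higher than that on the chair path, 31.8 kcal/mol.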